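A forecaster saw the structures, the bonds that change, the level and the medium, and it saw no number of the calculation. The reaction as drawn is `C=[C-:4][N+:6](=[NH2+])[CH-:2]N.C[CH2:7]C>>C=[CH:4][N:6](N)[CH:2](N)[CH:7](C)C`. In this reaction, partner A is `C=[C-:4][N+:6](=[NH2+])[CH-:2]N`, which bears C2, C4 and N6, and partner B is `C[CH2:7]C`, which bears C7 and H7. C4 is doubly bonded to a methylene end and carries a formal negative charge. C2 carries an amino group and a formal negative charge. N6 stands between these two carbons, with a formal positive charge, and it is doubly bonded to a further nitrogen that is also formally positive. In partner B, C7 is the central carbon, with two methyl groups and H7 attached. Across the arrow, C4-H7 forms, C2-C7 forms and C7-H7 breaks. In the drawn product N6 is neutral, and the two methyl groups remain on C7.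

The forecaster pictured a single concerted event. It reasoned that H7 would pass from C7 to C4 and that C7 would bond to C2 in that same event. The forecaster pictured C4 as a base taking a proton and C7 as the nucleophilic partner delivered to C2. The forecaster argued that breaking the strong, unpolarized secondary carbon-hydrogen bond of propane would be costly. It reasoned that the product would gain two bonds for the loss of one. It also reasoned that the charge separation would be discharged, so the overall step should be strongly downhill. The forecaster judged that this driving force would be set against the intrinsic difficulty of cleaving an alkane carbon-hydrogen bond with two bond changes forced to happen at once. It concluded that this balance would fix the height of the barrier. The forecaster expected the hydrogen transfer to be well advanced at the transition state. It reasoned that the new carbon-carbon bond would lag behind and still be long. With the hydrogen in mid-transfer and that bond still long, the transition state should be central.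

In the calculation, the path runs in one stage. Partner B enters with C7-H7 measuring 1.10 Å at the reactant end of the path and reaches C7-H7 measuring 1.50 Å at the transition state. The finished bond on C4 appears as C4-H7 measuring 1.10 Å at the product end of the path, while the structure on the way there has C4-H7 measuring 1.31 Å at the transition state. The forecast of 1.45 Å for C4-H7 is 0.14 Å longer than the calculated value. The link between the two partners shows C2-C7 measuring 1.56 Å at the product end of the path and C2-C7 measuring 2.76 Å at the transition state. On this distance, the forecast of 2.25 Å for C2-C7 is 0.51 Å shorter than the calculated value.

Progress along each bond comes next, and charges are IAO charges and bond orders are Wiberg bond orders in the IAO basis, at B3LYP-D3(BJ)/def2-SVP. The optimised geometry carries a C4-H7 bond order of 0.55 at the transition state, a C7-H7 bond order of 0.39 and a C2-C7 bond order of 0.19. The framework of partner A shows a C2-N6 bond order of 1.34. Scaled to the whole change from reactant to product, C4-H7 has made 58% of its change in bond order, and C7-H7 has made 59% of its change in bond order. By the same measure, C2-C7 has made 20% of its change in bond order. Along the path C7-H7 and C4-H7 change together, and along the path C7-H7 changes before C2-C7. The calculation also gives a synchronicity of 0.72 at the transition state, and on average the three forming and breaking bonds stand at 46% of their change in bond order at the transition state. As for where the saddle point lies on the path, the blind forecast that the transition state would be central holds: the transition state is central.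

The energies remain. Barriers are counted from the separated molecules; unless something else is named they are given in electronic energy, in the gas phase, at ωB97M-V/def2-TZVP//B3LYP-D3(BJ)/def2-SVP. The frontier orbitals of partner A are the HOMO of partner A at -4.4 eV at B3LYP-D3(BJ)/def2-SVP and the LUMO of partner A at -0.6 eV at B3LYP-D3(BJ)/def2-SVP. Those of partner B are the HOMO of partner B at -8.9 eV at B3LYP-D3(BJ)/def2-SVP and the LUMO of partner B at 1.6 eV at B3LYP-D3(BJ)/def2-SVP. The gap from the HOMO of partner B to the LUMO of partner A at B3LYP-D3(BJ)/def2-SVP, 8.3 eV, is larger than the gap from the HOMO of partner A to the LUMO of partner B at B3LYP-D3(BJ)/def2-SVP, 6.0 eV. Charge passes between the two molecules on the way up: partner A has given up 0.21 e of charge at the transition state, and partner B has taken up 0.21 e of charge at the transition state. Bending both molecules into the saddle geometry has its price. The electronic distortion energy of partner A at B3LYP-D3(BJ)/def2-SVP in the gas phase, 14.2 kcal/mol, is smaller than that of partner B, 37.5 kcal/mol. The 14.2 kcal/mol of electronic energy to distort partner A, the 37.5 kcal/mol of electronic energy to distort partner B and the electronic interaction energy of -31.1 kcal/mol between them add up to the barrier of 20.6 kcal/mol in electronic energy above the separated molecules at B3LYP-D3(BJ)/def2-SVP in the gas phase. The reference figure for this step is a barrier in electronic energy above the separated molecules at ωB97M-V/def2-TZVP//B3LYP-D3(BJ)/def2-SVP in the gas phase that comes to 28.5 kcal/mol. The blind forecast of 30.0 kcal/mol for the barrier in electronic energy above the separated molecules at ωB97M-V/def2-TZVP//B3LYP-D3(BJ)/def2-SVP in the gas phase lies 1.5 kcal/mol over the calculated value and counts as a hit.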